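At the reactant end of the path the molecule is still in one piece: `C[S@:2](=[O:5])[C:4](C)(C)[CH2:1]CC(=O)C(F)(F)F`. Reading it from the left, a methyl group sits on S2, O5 is double-bonded to S2, and S2 is joined to C4. C4 carries two methyl groups besides S2 and C1. C1 is a methylene carbon, and one of its two hydrogens is named H1. Beyond C1 the chain runs through a second methylene group to a ketone carbonyl that carries a trifluoromethyl group.

The step as drawn is `C[S@:2](=[O:5])[C:4](C)(C)[CH2:1]CC(=O)C(F)(F)F>>C[S:2][OH:5].C[C:4](C)=[CH:1]CC(=O)C(F)(F)F`. The step drawn here, read from left to right, is a sulfoxide syn elimination.

Compare the two sides. On the right, the former H1 sits on O5, and O5 sits on S2, in a small molecule that keeps the methyl group on sulfur. S2 has lost its link to the carbon chain. The other molecule is an alkene with C4 and C1 as its two carbons, and the ketone and the trifluoromethyl group are drawn alike on both sides. H1 is the one hydrogen that moves. So one bond forms, H1-O5, and two break, H1-C1 and C4-S2. C1-C4 rises to a double bond, and S2-O5 drops to a single bond.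

Now for the numbers along the path. The setting, unless another is named: electronic energy, B3LYP-D3(BJ)/def2-SVP, the gas phase, with a barrier measured from the minimum at the reactant end of the path. The charges are IAO charges and the bond orders are of Wiberg's kind, in the IAO basis.

Take H1, between C1 and O5, and take C4-S2. 24% into the stretch of the path in which the bonds change, the electronic energy at B3LYP-D3(BJ)/def2-SVP in the gas phase stands at 8.1 kcal/mol above the minimum at the reactant end of the path; H1-O5 is 1.89 Å long (bond order 0.07), H1-C1 is 1.11 Å long (0.86), C4-S2 is 2.15 Å long (0.68).

How high is the pass that H1 has to cross on its way from C1 to O5? The climb comes out as a barrier that comes to 19.1 kcal/mol above the minimum at the reactant end of the path, in electronic energy at B3LYP-D3(BJ)/def2-SVP in the gas phase. Beside it stands a barrier that comes to 31.2 kcal/mol above the minimum at the reactant end of the path, in electronic energy at ωB97M-V/def2-TZVP//B3LYP-D3(BJ)/def2-SVP in the gas phase.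

Where does the transition state lie along the stretch in which H1-C1 and C4-S2 give way? 61% of the stretch of the path in which the bonds change lies before the transition state.

How far have H1-O5, H1-C1 and C4-S2 come at that point, judged by their bond orders? The three forming and breaking bonds have made 51% of their change in bond order at the transition state, on average: by that measure (under 40% early, over 60% late) it is central; where it lies on the way, in per cent of the stretch, is another measure.

Past the transition state, look again at H1 and at C4-S2. 75% into the stretch of the path in which the bonds change, the electronic energy at B3LYP-D3(BJ)/def2-SVP in the gas phase stands at 11.5 kcal/mol above the minimum at the reactant end of the path; H1-O5 is 1.01 Å long (bond order 0.72), H1-C1 is 1.68 Å long (0.14), C4-S2 is 2.59 Å long (0.16).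

The point at 75% of that stretch is not the path's end: its energy stands 11.2 kcal/mol above the minimum at the product end of the path. For the step as drawn, the calculation finds a reaction energy that comes to 0.3 kcal/mol between the minima at the two ends of the path, in electronic energy at B3LYP-D3(BJ)/def2-SVP in the gas phase. A basis as small as def2-SVP describes oxidised sulfur poorly. B3LYP-D3(BJ)/def2-SVP puts this step's reaction energy too low: on the same geometries ωB97M-V/def2-TZVP gives +8.6 kcal/mol.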